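Can you walk me through this step, from one end of its path to the other?

Gladly. We begin at the reactant end, `F[Si:2](F)(F)[CH2:3]/[CH:8]=[CH:1]/c1ccco1`, where every bond still stands as drawn. Take the chain atom by atom. Si2 carries three fluorine atoms and one carbon, C3, a methylene carbon. C3 is bonded to C8, and C8 is joined by a double bond to C1. C1 carries one hydrogen and the furan ring, attached through the ring carbon next to the oxygen. The furan ring has five atoms, four carbons and one oxygen. That is the whole molecule: silicon at one end of a three-carbon chain, the ring at the other.

Now set the reactant beside the product in the reaction as drawn: `F[Si:2](F)(F)[CH2:3]/[CH:8]=[CH:1]/c1ccco1>>F[Si:2](F)(F)[C@@H:1](c1ccco1)[CH:8]=[CH2:3]`. The step drawn here, read from left to right, is a 1,3-silyl shift of an allylsilane. Compare the two sides atom by atom. Si2 has left C3 and stands on C1, which now carries silicon, hydrogen, the ring and C8. So Si2-C1 forms and Si2-C3 breaks. The double bond has moved as well: C3-C8 rises to a double bond, and C8-C1 drops to a single bond. C3 is now a methylene end. Those are the changes to follow along the path.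

Two conventions come next. What follows is electronic energy at B3LYP-D3(BJ)/def2-SVP in the gas phase wherever nothing else is named, with each barrier counted from the minimum at the reactant end of the path. Bond orders are Wiberg bond orders in the IAO basis. The path has a single stage.

Look at Si2 and its two distances, to C1 and to C3. 2% into the stretch of the path in which the bonds change, the electronic energy at B3LYP-D3(BJ)/def2-SVP in the gas phase stands at 23.8 kcal/mol above the minimum at the reactant end of the path; Si2-C1 is 2.74 Å long (bond order 0.06), Si2-C3 is 1.87 Å long (0.78).

Where does the transition state lie? The transition state lies at 54% of the stretch of the path in which the bonds change.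

How high does the path reach there? The climb comes out as a 47.4 kcal/mol barrier in electronic energy above the minimum at the reactant end of the path at B3LYP-D3(BJ)/def2-SVP in the gas phase. Beside it stands a 47.6 kcal/mol barrier in electronic energy above the minimum at the reactant end of the path at ωB97M-V/def2-TZVP//B3LYP-D3(BJ)/def2-SVP in the gas phase.

How far have the bond changes come at the transition state? Judged by how far the bond changes have come at the transition state, 53% on average (under 40% early, over 60% late), the transition state is central; the per cent of the stretch says where it lies on the way, which is another measure.

Now take Si2 with C1 and C3 once more, on the far side of the transition state. 75% into the stretch of the path in which the bonds change, the electronic energy at B3LYP-D3(BJ)/def2-SVP in the gas phase stands at 40.2 kcal/mol above the minimum at the reactant end of the path; Si2-C1 is 1.99 Å long (bond order 0.58), Si2-C3 is 2.49 Å long (0.14).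

The point at 75% of that stretch is not the path's end: its energy stands 31.7 kcal/mol above the minimum at the product end of the path. The step has a reaction energy in electronic energy between the minima at the two ends of the path at B3LYP-D3(BJ)/def2-SVP in the gas phase that comes to 8.5 kcal/mol.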